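What sits on the reacting atoms of `N[O:2][C:1](=O)[N:5]=[CH2:8]>>N[O:2][CH2:8][N:5]=[C:1]=O`? C1 is a carbonyl carbon with three neighbours: its doubly bonded oxygen, O2 and N5. O2 is bonded to C1 and to the nitrogen of an amino group. N5 is bonded to C1 and doubly to C8. C8 is a methylene end, with two hydrogens. Steps of two public data sets, computed anew, with the same pattern of forming, breaking and order-changing bonds between the same elements make up its class.

What is the starting molecule? The reactant `[CH2:8]=[N:5][C:1](=O)[O:2]N` is an imine whose nitrogen, N5, stands on a carbonyl group. The same carbonyl group carries an aminooxy group through O2. No atom enters or leaves in this step, so the two sides of the reaction are isomers.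

Which bonds change? Four bonds change, all among C1, N5, C8 and O2. C8-O2 forms and C1-O2 breaks, so O2 passes from C1 to C8 and keeps its amino group. C8-N5 drops to a single bond, and C1-N5 rises to a double bond. The two hydrogens stay on C8, the doubly bonded oxygen stays on C1, and the bond between O2 and the amino nitrogen stays as drawn.

What shape do the reacting atoms take on the way across? At the saddle point, C1, N5, C8 and O2 form a ring of four atoms.

What is new in the product `N[O:2][CH2:8][N:5]=[C:1]=O`? It is an isocyanate: C1 now bears two double bonds, one to N5 and one to its oxygen, and C8 bears O2 and N5 beside its two hydrogens.

Gas phase, electronic energies, barriers from the minimum at the reactant end of the path; the geometries come from B3LYP-D3(BJ)/def2-SVP. The barrier of this step: 46.0 kcal/mol at M06-2X/def2-TZVP; 44.3 kcal/mol at ωB97M-V/def2-TZVP; the move, -1.7 kcal/mol. Among the 72 steps of its class computed alike the median move is -3.7 kcal/mol; between -4.5 kcal/mol and -2.5 kcal/mol lie eight of ten: this step lies over the upper end of that span. For a next step of this class computed alike: add the class's median to the barrier at M06-2X/def2-TZVP and allow for 1.2 kcal/mol: in eight of ten or more of these steps the sum lay that near the barrier at ωB97M-V/def2-TZVP. This step's own sum, 42.3 kcal/mol, misses its barrier at ωB97M-V/def2-TZVP by 2.0 kcal/mol: more than the allowance; without the median added the miss is 1.7 kcal/mol; this step is itself among the 72 steps counted.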